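Bonds to make and break in `C/[CH:2]=[CH:9]/Br.Fc1cc(F)cc([C:8](=[O:5])[O:6][OH:7])c1>>C[C@H:2]1[C@H:9](Br)[O:7]1.Fc1cc(F)cc([C:8]([OH:5])=[O:6])c1`: C2-O7, C9-O7 and H7-O5 form, O7-H7 and O7-O6 break. O7 ends up bonded to both C2 and C9, and H7 ends up on O5. As drawn, C2-C9 drops to a single bond, O6-C8 rises to a double bond and C8-O5 drops to a single bond. C2 carries the methyl group and C9 the bromine, and on the product side C2, C9 and O7 make a three-membered ring. The ring with the two fluorine atoms keeps all its bonds as drawn. The step drawn here, read from left to right, is an epoxidation of an alkene by a peracid (the Prilezhaev reaction).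

Note to self on the geometries: the saddle point and the minima on both sides were optimised at B3LYP-D3(BJ)/def2-SVP in gas phase, and every other level below is a single point on those geometries. Open questions: how high is the barrier at the geometry's own level, what does each other level give for it, and how far does each number lie from the first one?

Convention for these notes: what follows is electronic energy at B3LYP-D3(BJ)/def2-SVP in the gas phase, with each barrier counted from the separated molecules, wherever nothing else is named. The calculation puts the step at a barrier of 12.8 kcal/mol at B3LYP-D3(BJ)/def2-SVP in the gas phase, in electronic energy, above the separated molecules. For the whole step there is a reaction energy of -50.9 kcal/mol at B3LYP-D3(BJ)/def2-SVP in the gas phase, in electronic energy, between the separate, relaxed molecules of the two sides.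

Next, the same geometries with the dispersion term left out. This level has a barrier of 17.1 kcal/mol at B3LYP/def2-SVP//B3LYP-D3(BJ)/def2-SVP in the gas phase, in electronic energy, above the separated molecules. Beside it stands a reaction energy of -51.0 kcal/mol at B3LYP/def2-SVP//B3LYP-D3(BJ)/def2-SVP in the gas phase, in electronic energy, between the separate, relaxed molecules of the two sides. At B3LYP-D3(BJ)/def2-SVP, in electronic energy, the D3(BJ) dispersion term lowers the barrier, counted from the separated molecules, by 4.3 kcal/mol.

The next level changes the name of the method and the basis set at once. Here the step has a barrier of 17.6 kcal/mol at PBE0-D3(BJ)/def2-TZVP//B3LYP-D3(BJ)/def2-SVP in the gas phase, in electronic energy, above the separated molecules. For the two sides there is a reaction energy of -53.4 kcal/mol at PBE0-D3(BJ)/def2-TZVP//B3LYP-D3(BJ)/def2-SVP in the gas phase, in electronic energy, between the separate, relaxed molecules of the two sides. Going from B3LYP-D3(BJ)/def2-SVP to PBE0-D3(BJ)/def2-TZVP//B3LYP-D3(BJ)/def2-SVP, in electronic energy in the gas phase, raises the barrier, counted from the separated molecules, by 4.8 kcal/mol.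

Last comes the remaining level, again with a basis set of its own. The step now has a barrier of 26.2 kcal/mol at M06-2X/6-31G(d)//B3LYP-D3(BJ)/def2-SVP in the gas phase, in electronic energy, above the separated molecules. The two sides are separated by a reaction energy of -56.3 kcal/mol at M06-2X/6-31G(d)//B3LYP-D3(BJ)/def2-SVP in the gas phase, in electronic energy, between the separate, relaxed molecules of the two sides. Going from B3LYP-D3(BJ)/def2-SVP to M06-2X/6-31G(d)//B3LYP-D3(BJ)/def2-SVP, in electronic energy in the gas phase, raises the barrier, counted from the separated molecules, by 13.4 kcal/mol.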